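Begin at the reactant end of the path, where no bond has started to change, and look at the step as drawn: `O=[c:7]1[o:5][c:6](-c2cc(F)cc(F)c2)[n:4][s:8]1>>O=[C:7]=[O:5].Fc1cc(F)cc([C:6]#[N+:4][S-:8])c1`. The step drawn here, read from left to right, is a loss of carbon dioxide from a 1,3,4-oxathiazol-2-one to a nitrile sulfide.

Now take it apart with me. What do you have on the left? One molecule, built on a five-membered ring with a phenyl ring attached to it. Walk round the five-membered ring by its labels: C7 is bonded to O5, O5 to C6, C6 to N4, N4 to S8, and S8 back to C7.

What sits on these atoms? C7 carries a carbonyl oxygen outside the ring; that oxygen has no label, and it stays double-bonded to C7 on both sides of the arrow. C6 carries the phenyl ring, and that phenyl ring has two fluorine atoms, each meta to the carbon joined to C6. N4, S8 and O5 carry no substituent: each has just its two ring neighbours.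

Which bonds change? Two bonds break, C6-O5 and S8-C7. Cut those two and the five-membered ring opens into two fragments. No new pair of atoms becomes bonded anywhere in the step. Count the ring atoms: two of them go to the carbon dioxide and three to the nitrile sulfide.

Take the small fragment. It holds C7, O5 and the carbonyl oxygen. In it C7-O5 rises to a double bond, so C7 ends with two double bonds to oxygen and nothing else.

And the other fragment? It holds C6, N4 and S8 in a chain, with the phenyl ring still on C6. C6-N4 is drawn there as a triple bond. N4 carries a formal positive charge and S8 a formal negative charge, and S8 stands at the end of the chain, bonded to N4 alone. No bond of the phenyl ring changes as drawn, and both fluorine atoms stay where they were.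

A bond's progress is the share made of its change in Wiberg bond order from end to end of the path; the energies, electronic, in the gas phase, at B3LYP-D3(BJ)/def2-SVP, count from the minimum at the reactant end of the path. 35.1 kcal/mol up to the saddle point, +9.0 kcal/mol from end to end of the path. The saddle point has C6-O5 at 2.03 Å (bond order 0.28) and S8-C7 at 2.23 Å (bond order 0.50). There the two breaking bonds have come 63% of their way on the mean; in its class, 144 steps computed alike, the median is 62% and eight of ten lie between 61% and 62%: this step lies at the upper edge of that span, within a point of its end. These steps split at their median reaction energy, +8.4 kcal/mol: the less uphill half has its saddle points at a median of 62%, the other half at 62%: within a point of each other: in this class the two halves do not part; this step is of the more uphill half. Its class beside two others computed alike, in the order of their median reaction energies; each gives that median and the median of how far the bonds have come at the saddle points: 120 steps of the kind a 1,3-dipolar cycloaddition of a nitrile oxide to an alkyne: -76.2 kcal/mol, 18%; 75 steps of the kind a transfer of two hydrogens from formic acid to an imine, drawn as one step: -19.4 kcal/mol, 50%; this step's own class, 144 steps: +8.4 kcal/mol, 62%. Over the steps of this step's class the bond in C6-O5's place is the further along at the saddle point in 100 of every 100, the one in S8-C7's place in 0; in 0 the two are level or no call can be made; in this step C6-O5 is the further along. Eight of ten or more of the steps of this step's class keep within one point of its median; allow for as much on a next step of the class. On the same geometries the more reliable ωB97M-V/def2-TZVP gives this step a barrier of 43.3 kcal/mol and a reaction energy of +18.4 kcal/mol. At ωB97M-V/def2-TZVP the median reaction energy for this step's class would be about +17 kcal/mol in place of +8.4 kcal/mol.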